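Start with the drawing: `C[N:5]=[N+:7]=[N-:4].C/[CH:6]=[CH:2]/[N+](=O)[O-]>>C[N:5]1[N:7]=[N:4][C@@H:6](C)[C@@H:2]1[N+](=O)[O-]`. The azide `C[N:5]=[N+:7]=[N-:4]` carries a methyl group on N5, and the alkene `C/[CH:6]=[CH:2]/[N+](=O)[O-]` carries a nitro group on C2 and a methyl group on C6. Two bonds form in this step, N5-C2 and N4-C6, and the product is a five-membered ring holding three nitrogens and two carbons. The second reaction uses the azide `COC[N:5]=[N+:7]=[N-:4]`, where a methoxymethyl group stands on N5 in place of the methyl group. The alkene partner stays as it was, and the group that changes sits directly on an atom that gains a bond.

The forecaster reasoned that the azide would act as the electron-rich partner and the alkene as the electron-poor one. A methyl group on N5 should be a mild donor. The oxygen of the methoxymethyl group should pull density out of the azide chain by induction. The forecaster argued that this would lower the azide's filled orbitals and weaken their match with the empty orbital of the alkene. That should raise the barrier for the methoxymethyl member. The forecaster expected a mild repulsion between the ether oxygen's lone pairs and the nitro oxygens on C2. Both effects should stay mild, the forecaster argued, on the mistaken premise that the group is attached to the less nucleophilic end of the azide, when the substituted nitrogen is in fact the more nucleophilic end. The forecaster concluded that the methyl member would have the lower barrier, and it judged how wide the gap would be.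

Here the level is ωB97M-V/def2-TZVP//B3LYP-D3(BJ)/def2-SVP in the gas phase, energies are told in electronic energy and a barrier is measured from the separated molecules, save where something else is named. The blind forecast that the methyl member would have the lower barrier holds: the barrier in electronic energy above the separated molecules at ωB97M-V/def2-TZVP//B3LYP-D3(BJ)/def2-SVP in the gas phase for the methoxymethyl member, 19.1 kcal/mol, is higher than that for the methyl member, 17.3 kcal/mol. On the size of the gap, the blind forecast of 1.0 kcal/mol for the gap by which the methyl member would lie below the other, both barriers taken in electronic energy above the separated molecules at ωB97M-V/def2-TZVP//B3LYP-D3(BJ)/def2-SVP in the gas phase, came out 0.8 kcal/mol too small, which counts as a hit. For the swap on N5 itself, the barrier in electronic energy above the separated molecules at ωB97M-V/def2-TZVP//B3LYP-D3(BJ)/def2-SVP in the gas phase of the methoxymethyl member lies 1.8 kcal/mol above that of the methyl member.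

Next come the two transition states, each with its reacting atoms in a ring of five atoms. The bond orders are of Wiberg's kind, in the IAO basis and the charges are IAO charges, at B3LYP-D3(BJ)/def2-SVP. The transition state is early in both members. The changed group sits on N5. The bond to ask about next is N5-C2, and N4-C6 is the other new bond, at the terminal nitrogen of the azide. In the methyl member, N5-C2 at the transition state of the methyl member, 2.13 Å, is longer than N4-C6, 2.04 Å. In the methoxymethyl member, N4-C6 at the transition state of the methoxymethyl member, 2.03 Å, is shorter than N5-C2, 2.10 Å. Comparing the members directly, the two members are about the same in the N5-C2 distance, the N4-C6 distance, the charge on N4, the charge on C2 and the charge on C6, all at the transition state. On N5 itself, the atom carrying the group, the charge on N5 at the transition state of the methyl member, -0.17 e, is more positive than that at the transition state of the methoxymethyl member, -0.20 e.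

For the finished ring in each reaction, the reaction energy in electronic energy between the separate, relaxed molecules of the two sides at ωB97M-V/def2-TZVP//B3LYP-D3(BJ)/def2-SVP in the gas phase for the methyl member, -33.0 kcal/mol, and that for the methoxymethyl member, -33.1 kcal/mol, are about the same. One further pair of barriers stands beside these: the barrier in electronic energy above the separated molecules at B3LYP-D3(BJ)/def2-SVP in the gas phase for the methyl member, 11.6 kcal/mol, and that for the methoxymethyl member, 11.3 kcal/mol, are about the same.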